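At the reactant end of the path, before any bond has started to change, we have a small allylic sulfoxide, and the whole step as drawn is `C[S@@:1]([CH2:2][C:5](OC(F)(F)F)=[CH2:6])=[O:4]>>C[S:1][O:4][CH2:6][C:5](OC(F)(F)F)=[CH2:2]`. As drawn, from left to right, this step is a [2,3]-sigmatropic rearrangement of an allylic sulfoxide or selenoxide (the Mislow-Evans type).

Take the reactant atom by atom. S1 carries three groups: a methyl group, the oxygen O4, drawn doubly bonded, and the methylene carbon C2. The chain runs on from C2 to C5 and ends at C6, a terminal methylene joined to C5 by the double bond. The three carbons C2, C5 and C6 are the allyl unit, with sulfur hanging on one end of it through C2. C5 is the middle carbon of that unit. It bears no hydrogen. Its substituent is a trifluoromethoxy group, attached through that group's oxygen, with three fluorines on the carbon beyond, and as drawn it stays on C5 on both sides of the arrow. C2 and C6 each carry two hydrogens. Sulfur is drawn with a defined configuration in the reactant.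

Now compare the two ends of the step. One new bond forms: C6-O4, which joins the sulfoxide oxygen to the other end of the allyl unit. One bond breaks: C2-S1, which takes sulfur off the carbon it started on. S1 and O4 stay joined, and S1-O4 drops to a single bond. Inside the allyl unit the double bond changes place: C5-C2 rises to a double bond, and C6-C5 drops to a single bond. The methyl group stays on S1.

What comes out is a sulfenate ester: methyl on S1, S1 on O4, O4 on C6, C6 on C5, and C2 now a terminal methylene. S1 has just two neighbours there, and the product is drawn with no stereocentre. At the saddle point the reacting atoms S1, C2, C5, C6 and O4 form a ring of five atoms. The two bonds to watch along the path are C6-O4 and C2-S1. How far has each of them come at the top?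

How far a bond has come means the share that it has made of its change in Wiberg bond order between the path's two ends; energies are electronic, at B3LYP-D3(BJ)/def2-SVP, in the gas phase, counted from the minimum at the reactant end of the path. The step has a barrier of 13.2 kcal/mol and a reaction energy of -10.4 kcal/mol. The saddle point has C6-O4 at 2.06 Å (bond order 0.37) and C2-S1 at 2.47 Å (bond order 0.36). On the mean the two forming and breaking bonds have come 47% of their way at the saddle point; the 96 steps of its class computed alike show a median of 45%, eight of ten between 39% and 49%: this step lies inside that span. Halved at the median of their reaction energies, -10.2 kcal/mol, these steps show a median of 43% at the saddle points of the more downhill half and of 47% in the other half: in this class the bonds have come less far at the saddle points of the more downhill steps; this step is of the more downhill half. Beside two other classes computed alike, from the most downhill on, each with its median reaction energy and the median of how far the bonds have come at its saddle points: a 1,3-dipolar cycloaddition of a carbonyl oxide to an alkene, 66 steps: -52.5 kcal/mol, 21%; this step's class, 96 steps: -10.2 kcal/mol, 45%; a 1,3-silyl shift of an allylsilane, 146 steps: +4.1 kcal/mol, 51%. Within 6 points of the median of this step's class: there lie eight of ten or more of its steps, and so much a next step of the class has to allow for; less far the more downhill that next step is. Oxidised sulfur needs a larger basis than def2-SVP. With the geometries unchanged, a better level, ωB97M-V/def2-TZVP, gives this step a barrier of 26.3 kcal/mol and a reaction energy of +0.8 kcal/mol. At ωB97M-V/def2-TZVP the median reaction energy for this step's class would be about -1 kcal/mol in place of -10.2 kcal/mol. By experiment, the equilibrium between an allylic sulfoxide and its sulfenate usually lies on the side of the sulfoxide.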